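The question: what does "the barrier" of this step mean, and which numbers can carry that name?

In `C[Se:6]c1ccc(F)cc1`, Se6 carries a methyl group and a para-fluorophenyl ring. In `C1CC1[C:5](=[O:2])[O:1][OH:4]`, O4 is bonded to H4 and O1, and O1 links the peroxide unit to C5, which also holds the double-bonded O2. That carbon sits on a cyclopropyl group. The step as drawn is `C[Se:6]c1ccc(F)cc1.C1CC1[C:5](=[O:2])[O:1][OH:4]>>C[Se@:6](c1ccc(F)cc1)=[O:4].C1CC1[C:5]([OH:2])=[O:1]`. The step drawn here, read from left to right, is an oxidation of a selenide to the selenoxide by a peracid. Se6-O4 and H4-O2 are the two new bonds, while O4-H4 and O4-O1 break. C5-O2 drops to a single bond and O1-C5 rises to a double bond.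

How high is the saddle point between these ends, which kind of energy measures that height, and from which starting point is it counted?

For the answer we fix the setting, unless another is named: electronic energy, ωB97M-V/def2-TZVP//B3LYP-D3(BJ)/def2-SVP, the gas phase, with a barrier measured from the separated molecules. The calculation gives a 13.0 kcal/mol barrier above the separated molecules, in electronic energy at ωB97M-V/def2-TZVP//B3LYP-D3(BJ)/def2-SVP in the gas phase.

Zero-point energy is the vibrational energy that a molecule retains even in its lowest vibrational state. With this term included, the step has a 12.5 kcal/mol barrier above the separated molecules, in electronic energy with zero-point energy at ωB97M-V/def2-TZVP//B3LYP-D3(BJ)/def2-SVP in the gas phase. Going from electronic energy to electronic energy with zero-point energy at B3LYP-D3(BJ)/def2-SVP in the gas phase moves the barrier, counted from the separated molecules, by 0.5 kcal/mol: the two values count as about the same.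

Enthalpy is the next kind, and here the step shows a 12.8 kcal/mol barrier above the separated molecules, in enthalpy at ωB97M-V/def2-TZVP//B3LYP-D3(BJ)/def2-SVP in the gas phase. Going from electronic energy to enthalpy at B3LYP-D3(BJ)/def2-SVP in the gas phase moves the barrier, counted from the separated molecules, by 0.2 kcal/mol: the two values count as about the same.

Free energy comes next, and the harmonic treatment yields a 23.9 kcal/mol barrier above the separated molecules, in free energy (harmonic, 1 atm) at ωB97M-V/def2-TZVP//B3LYP-D3(BJ)/def2-SVP in the gas phase. Going from electronic energy to free energy (harmonic, 1 atm) at B3LYP-D3(BJ)/def2-SVP in the gas phase raises the barrier, counted from the separated molecules, by 10.9 kcal/mol. Treating the low modes after Grimme yields a 25.6 kcal/mol barrier above the separated molecules, in free energy (low modes after Grimme, 1 atm) at ωB97M-V/def2-TZVP//B3LYP-D3(BJ)/def2-SVP in the gas phase. The standard state is the remaining choice. The harmonic treatment then comes to a 22.0 kcal/mol barrier above the separated molecules, in free energy (harmonic, 1 M) at ωB97M-V/def2-TZVP//B3LYP-D3(BJ)/def2-SVP in the gas phase, and the low-mode treatment comes to a 23.7 kcal/mol barrier above the separated molecules, in free energy (low modes after Grimme, 1 M) at ωB97M-V/def2-TZVP//B3LYP-D3(BJ)/def2-SVP in the gas phase.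

Each of these values starts from the separated molecules. The count can also start from the complex that the two partners form. From that zero, the electronic energy gives a 21.0 kcal/mol barrier above the complex of the two partners, in electronic energy at ωB97M-V/def2-TZVP//B3LYP-D3(BJ)/def2-SVP in the gas phase.

And what is the distance between the two zeros? Counted from the complex of the two partners the barrier in electronic energy at B3LYP-D3(BJ)/def2-SVP in the gas phase is 11.5 kcal/mol higher than counted from the separated molecules. The depth of the complex is no sharp number here: in a double-zeta basis close partners borrow each other's basis functions, and that lowers both the complex and the transition state by a few kcal/mol against the separated molecules.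

Where does the step lead? The step has a reaction energy of -37.8 kcal/mol between the minima at the two ends of the path, in electronic energy at ωB97M-V/def2-TZVP//B3LYP-D3(BJ)/def2-SVP in the gas phase. The path shows a reaction energy of -34.6 kcal/mol between the minima at the two ends of the path, in electronic energy at B3LYP-D3(BJ)/def2-SVP in the gas phase.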